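`C[C:9](=[O:6])/[C:5](C1CCC1)=[C:2](/C)[CH3:3]`

Study notes: one saddle point, and the several numbers that all go by the name of its barrier.

Start with the drawing. C9 is the carbonyl carbon: it carries O6 and a methyl group. Next to it stands C5, which carries the cyclobutyl ring and is double-bonded to C2. C2 carries two methyl groups, and one of them is C3, the carbon that holds H3. The step as drawn:

`C[C:9](=[O:6])/[C:5](C1CCC1)=[C:2](/C)[CH3:3]>>C/[C:9]([OH:6])=[C:5](\C1CCC1)[C:2](C)=[CH2:3]`

As drawn, from left to right, this step is a [1,5] sigmatropic shift of hydrogen from a methyl group, cis to the carbonyl group, to the oxygen of an enone or enal, giving a dienol.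

Reading across the arrow, H3-C3 breaks and H3-O6 forms. C3-C2 rises to a double bond, and so does C5-C9. C2-C5 drops to a single bond, and so does C9-O6. The cyclobutyl ring appears unchanged on both sides.

Three questions for this step. How high is the saddle point? From where is that height counted? What happens to the number when the geometries stay and the level of theory changes?

What follows is electronic energy at ωB97M-V/def2-TZVP on geometries from B3LYP-D3(BJ)/def2-SVP in the gas phase, with each barrier counted from the reactant at its lowest located minimum, wherever nothing else is named. For this hydrogen shift, the calculation arrives at a barrier that comes to 28.6 kcal/mol above the reactant at its lowest located minimum, in electronic energy at ωB97M-V/def2-TZVP//B3LYP-D3(BJ)/def2-SVP in the gas phase.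

Now the starting point of the count. One molecule reacts here, with no partner to separate from. A second count is on hand for the same saddle point: the step has a barrier that comes to 28.6 kcal/mol above the minimum at the reactant end of the path, in electronic energy at ωB97M-V/def2-TZVP//B3LYP-D3(BJ)/def2-SVP in the gas phase.

Next, the level of theory, with the structures held fixed. One set of structures, the saddle point and the minima on both sides as optimised at B3LYP-D3(BJ)/def2-SVP, gives a barrier in electronic energy above the reactant at its lowest located minimum in the gas phase of 24.6 kcal/mol at B3LYP-D3(BJ)/def2-SVP, 28.7 kcal/mol at B3LYP/6-31G(d), 28.3 kcal/mol at M06-2X/6-311+G(d,p), 22.9 kcal/mol at PBE0-D3(BJ)/def2-SVP and 28.6 kcal/mol at ωB97M-V/def2-TZVP.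

Each of the other levels can also be set against the level that produced the geometries. To begin with, with B3LYP-D3(BJ)/def2-SVP as the reference, B3LYP/6-31G(d)//B3LYP-D3(BJ)/def2-SVP gives a barrier, counted from the reactant at its lowest located minimum, that is 4.1 kcal/mol higher, in electronic energy in the gas phase. Next, with B3LYP-D3(BJ)/def2-SVP as the reference, M06-2X/6-311+G(d,p)//B3LYP-D3(BJ)/def2-SVP gives a barrier, counted from the reactant at its lowest located minimum, that is 3.7 kcal/mol higher, in electronic energy in the gas phase. And with B3LYP-D3(BJ)/def2-SVP as the reference, PBE0-D3(BJ)/def2-SVP//B3LYP-D3(BJ)/def2-SVP gives a barrier, counted from the reactant at its lowest located minimum, that is 1.7 kcal/mol lower, in electronic energy in the gas phase.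

Where does the step lead? It ends at the dienol, with the new hydroxyl group on C9 and a methylene end at C3.

The step shows a reaction energy of 8.8 kcal/mol between the minima at the two ends of the path, in electronic energy at ωB97M-V/def2-TZVP//B3LYP-D3(BJ)/def2-SVP in the gas phase.

It also shows a reaction energy of 9.3 kcal/mol between the minima at the two ends of the path, in electronic energy at B3LYP-D3(BJ)/def2-SVP in the gas phase.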